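The groups at the reacting atoms can be read straight off the drawing: `[N-:1]=[N+:9]=[O:8].CC(C)(C)OC(=O)[C:7](C)=[CH2:4]>>CC(C)(C)OC(=O)[C@@:7]1(C)[N:1]=[N:9][O:8][CH2:4]1`. The step drawn here, read from left to right, is a 1,3-dipolar cycloaddition of nitrous oxide to an alkene. C4 is the methylene end of the alkene, with two hydrogens beside its double bond to C7. C7 is the substituted end: it carries a methyl group and the carbonyl carbon of a tert-butyl ester. The other reactant is an open chain of three atoms with N9 in the centre, N1 at the nitrogen end and O8 at the oxygen end. N1 bears a formal negative charge and N9 a formal positive one. The product side holds one molecule, a five-membered ring made up of C7, N1, N9, O8 and C4, with no formal charges. Two bonds form: O8-C4 joins the oxygen end to the methylene carbon, and N1-C7 joins the nitrogen end to the carbon bearing the ester. O8-N9 drops to a single bond. C4-C7 also drops to a single bond. No atom leaves the product. C7 now has four different neighbours, namely the methyl group, the ester carbon, N1 and C4, and the product is drawn as one mirror-image form at that centre. Both levels are run on one set of geometries, from B3LYP-D3(BJ)/def2-SVP; the comparison is of electronic energies in the gas phase; a reaction energy is the difference between the separate, relaxed molecules of the two sides. This step's reaction energy is -4.1 kcal/mol at B3LYP-D3(BJ)/def2-SVP and -8.9 kcal/mol at ωB97M-V/def2-TZVP; the shift is -4.8 kcal/mol. In this class, with 152 steps counted, the median shift is -5.0 kcal/mol, with eight of ten between -6.2 kcal/mol and -3.9 kcal/mol; this step is among those counted and lies inside that span. On a further step of the class, the reaction energy at ωB97M-V/def2-TZVP is estimated as the one at B3LYP-D3(BJ)/def2-SVP less 5.0 kcal/mol, usually to within 1.2 kcal/mol, as far as that span reaches from the median; such a margin covers the move from one level to the other and says nothing of the error left at the second. Worked on this step, -4.1 kcal/mol less 5.0 kcal/mol makes -9.1 kcal/mol; at ωB97M-V/def2-TZVP the calculation gives -8.9 kcal/mol; 0.2 kcal/mol apart, inside the margin.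

How often such an estimate holds was counted on some computed cases of the class; for further cases it may hold less often.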